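Two bonds change as drawn in `NC(=O)[c:2]1[c:6]([O:10][CH2:8][CH:5]=[CH2:9])cc[cH:4][cH:11]1>>NC(=O)[C@:2]1([CH2:9][CH:5]=[CH2:8])[C:6](=[O:10])C=C[CH:4]=[CH:11]1`: C2-C9 forms and O10-C8 breaks. The starting molecule is a benzene ring that carries a primary amide group and, on the neighbouring ring carbon, an allyl ether. The product is a cyclohexadienone in which the allyl group and the amide group sit on one and the same ring carbon, next to the new carbonyl group.

Reactant end of the path, transition state, product end: in that order, the labelled atoms' IAO charges, at B3LYP-D3(BJ)/def2-SVP, in e: C2 -0.09, -0.08, -0.07; C6 0.19, 0.27, 0.34; O10 -0.37, -0.47, -0.44; C8 -0.04, -0.16, -0.28; C5 -0.14, -0.15, -0.13; C9 -0.27, -0.18, -0.21; C4 -0.14, -0.16, -0.17; C11 -0.11, -0.12, -0.08.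

C8 is the methylene carbon of the allyl group and is bonded to the ether oxygen O10 in the starting molecule; among the labelled atoms C8 and O10 have become more negative on the way to the transition state, by 0.12 e and 0.10 e, more than any other.

Again reactant end, transition state, product end of the path: the Wiberg orders (IAO basis, at B3LYP-D3(BJ)/def2-SVP) of the bonds that change: C2-C9 0.00, 0.28, 0.89; O10-C8 0.91, 0.20, 0.00; C6-O10 1.00, 1.45, 1.72; C8-C5 1.03, 1.55, 1.96; C2-C6 1.35, 1.15, 0.96; C5-C9 1.97, 1.43, 1.04; C11-C2 1.38, 1.26, 1.02; C4-C11 1.45, 1.57, 1.78.

O10-C8 is the ether bond to the allyl group, and C2-C9 joins the terminal alkene carbon to the ring carbon that bears the amide group. In the calculation, at the transition state O10-C8, which breaks, has gone through 78% of its change in bond order, the most among the bonds that form or break, and C2-C9, which forms, through 32%, the least.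

The synchronicity at the transition state is 0.58: it is counted only over the bonds that form or break (C2-C9 and O10-C8), not over those that only change their order, and 1 would mean that all of them have gone through the same share of their change in bond order.

Added up over the changing bonds that end at one atom, the Wiberg orders at the reactant end of the path, at the transition state and at the product end come to: C8 (O10-C8 and C8-C5): 1.94, 1.75, 1.96, lowest at the transition state; O10 (O10-C8 and C6-O10): 1.91, 1.65, 1.72, at the transition state neither lowest nor highest by as much as 0.10.

The transition state has a six-membered ring in a boat shape. For the passage of the allyl group from O10 to C2 the calculation gives a barrier of 39.8 kcal/mol in electronic energy above the reactant at its lowest located minimum at ωB97M-V/def2-TZVP//B3LYP-D3(BJ)/def2-SVP in the gas phase.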